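Which bonds change in this step, `Cc1cc(C)n(C(=O)CCn2nc(C)[c:2]([I:4])c2C)n1.[Cu:3]<-1([N:1]2C(=O)CCC2)<-[n]2c(-c3[n]1cccc3)cccc2>>[Cu:3]<-1([c:2]2c(C)n(nc2C)CCC(=O)n2c(cc(n2)C)C)([N:1]2CCCC2=O)(<-[n]2c(-c3[n]1cccc3)cccc2)[I:4]`? As drawn, Cu3-C2 and Cu3-I4 form, and C2-I4 breaks. The step is the cleavage of an aryl-halogen bond at a neutral copper complex, an oxidative addition. In the starting complex Cu3 bears bipyridine and a deprotonated pyrrolidinone. Behind the coordinates and energies stands a neural network potential named OrbMol v2. At the start the two molecules form one complex. This is one step of the cycle, from a complex taken as already formed. The aryl halide is not yet bound to Cu3 at the start, and its approach is part of the climb. On the aryl halide, I4 is bonded to C2 of a pyrazole ring, with a methyl group on each ring carbon beside C2. All three points were calculated with paired spins, as a singlet.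

The forecaster had the drawing, the kind of step, the method and a note on the starting form, but no number. The forecaster judged the copper centre electron-rich, with N1 as a strong anionic donor and the bipyridine adding further donation, and it reasoned that Cu3 could push density into the C2-I4 antibonding orbital at a saddle point shared by Cu3, C2 and I4. It then weighed the substrate against this, judging the electron-rich pyrazole ring a poor acceptor and expecting the methyl groups beside C2 to hinder the approach of Cu3 and crowd the end form. It reasoned that the contacts of the encounter complex had to be partly given up and that in the gas phase nothing stabilised the charge building on I4, which led it to expect a high barrier. It judged that copper resists giving up its filled shell and that the new bonds only partly repaid the strong C2-I4 bond, and it expected a clearly uphill step with a late saddle point. For that saddle point it expected Cu3-C2 almost formed and C2-I4 well stretched.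

Now the calculation. OrbMol v2 aims to copy ωB97M-V/def2-TZVPD, and a small network trained at that level on like steps corrected its electronic energies. Zero-point energy is left out of the electronic energies. Gas-phase electronic energy is meant, counted from the first minimum. The climb reaches a saddle point 21.3 kcal/mol above the start. The start is one located arrangement of the partners, in one conformer, which need not be the lowest. Counted from the start, the final form is 20.0 kcal/mol higher, and that leaves 1.3 kcal/mol for the reverse step. In one direction, forward or back, the barrier lies near the method's error.

Follow the atoms along the path. In the first minimum C2-I4 is 2.06 Å, at the saddle point 2.40 Å, in the second minimum 2.91 Å. Cu3-C2 runs from 2.02 Å at the saddle to 1.89 Å in the second minimum, and Cu3-I4 passes from 2.52 Å in the transition structure to 2.47 Å in the second minimum. The angle C2-Cu3-I4 is 63° in the transition state and 83° in the second minimum, and at the transition state the angle N1-Cu3-C2 is 96°, in the second minimum 89°. Cu3-N1 is 1.98 Å at the saddle and 1.92 Å in the second minimum.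

Now the verdicts. The guess for the barrier, 33.0 kcal/mol, proved 11.7 kcal/mol too high, and on end minus start the forecaster offered 18.0 kcal/mol, which is 2.0 kcal/mol too low. The guess of 2.00 Å for Cu3-C2 at the saddle point was 0.02 Å too short, and the guess of 2.40 Å for C2-I4 at the saddle met the computed value. Copper holds one nitrogen of the chelating ligand only loosely at the end of this step.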